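What happens to the bonds in the step `C1COC([C:2]([CH:1]=[CH2:5])=[N+:8]=[N-:6])O1>>C1COC([C:2]2=[CH:1][CH2:5][N:6]=[N:8]2)O1`, and how high is its barrier? The reacting atoms carry these groups as drawn: C2 holds no hydrogen and is bonded to N8 of the diazo group, to C1 of the vinyl group, and to the acetal carbon that stands between the two ring oxygens. C1 bears one hydrogen, C5 is a methylene end with two hydrogens, and N6 is the terminal nitrogen, with N8 between it and C2. As drawn, from left to right, this step is a 1,5-electrocyclisation of a vinyldiazo compound to a 3H-pyrazole. The acetal ring is five-membered, with two oxygens and three carbons, and none of its bonds is among those that change. Along the open chain of `[CH2:5]=[CH:1][C:2](=[N+:8]=[N-:6])C1OCCO1` the atoms run C5, C1, C2, N8, N6, and the two ends, C5 and N6, are unbonded. The diazo group is drawn with a formal positive charge on N8 and a formal negative charge on N6. One new bond forms, C5-N6, and it joins the two ends of the chain. In the same step C5-C1 and C2-N8 drop to single bonds and C1-C2 rises to a double bond. The product `[CH:1]1=[C:2](C2OCCO2)[N:8]=[N:6][CH2:5]1` holds a new five-membered ring of three carbons and two nitrogens, uncharged as drawn. In that ring C5 now bears N6 in place of its double bond to C1, and the new carbon-carbon double bond has C1 with its hydrogen at one end and C2 with its acetal at the other. Geometries from B3LYP-D3(BJ)/def2-SVP; on them electronic energies in the gas phase, barriers from the reactant at its lowest located minimum. This step's barrier reads 26.6 kcal/mol at B3LYP-D3(BJ)/def2-SVP and 25.8 kcal/mol at B3LYP-D3(BJ)/def2-TZVP, a move by -0.8 kcal/mol. In its class, 54 steps computed alike, the same change comes to 0.0 kcal/mol in the median and to between -0.8 kcal/mol and +0.2 kcal/mol in eight of ten: this step lies at the lower edge of that span. A small median move, 0.0 kcal/mol: what counts on a next step of this class computed alike is the allowance, 0.8 kcal/mol around the barrier at B3LYP-D3(BJ)/def2-SVP with the median added: it held in eight of ten or more of these steps. For this step too the sum came within the allowance: 26.6 kcal/mol, 0.8 kcal/mol from its barrier at B3LYP-D3(BJ)/def2-TZVP; with nothing added the two barriers lie 0.8 kcal/mol apart; this step is one of the 54 steps counted.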